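Let us start with what the forecaster could see: the structures, the bonds that change, the level, the medium and the question asked. Every number of the calculation stayed hidden from it. We write the step out as drawn: `COc1ccc([C:6](=[O:4])/[CH:7]=[CH:3]\[O:1][C:2](C)=O)cc1>>COc1ccc(/[C:6]([O:4][C:2](C)=O)=[CH:7]/[CH:3]=[O:1])cc1`. As drawn, from left to right, this step is a 1,5-shift of an acyl group between the two oxygens of an enol ester of a 1,3-dicarbonyl compound.

Now we read the left side slowly. C6 is a ketone carbon that holds O4 and the para-methoxyphenyl ring. C6 is bonded to C7, C7 is double-bonded to C3, and C3 carries O1. O1 holds the acetyl carbon C2, with its methyl group and its own carbonyl oxygen. On the right side the acetyl group sits on O4. O4-C2 forms and O1-C2 breaks, in the same step. C6-C7 rises to a double bond and C3-O1 rises to a double bond, while O4-C6 drops to a single bond and C7-C3 drops to a single bond.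

What do we make of this with only the drawing on the board? The forecaster pictured C2 bound partially to both oxygens at the transition state. The forecaster reasoned that O4 would be a fairly basic carbonyl oxygen and that the para-methoxyphenyl group would make it more nucleophilic. The forecaster judged that C2 should be an electrophilic carbon that would tolerate a tetrahedral-like geometry. It reasoned that O1 would be stabilized as it developed aldehyde character. Such electronics should favour a relatively low barrier for a bond-reorganizing step of this kind. The forecaster expected the two sides of the step to come out nearly balanced. A near balance should give a nearly symmetric transition state, and the forecaster concluded that its position would be central. Both distances at C2 should be long, with the breaking O1-C2 expected to be marginally longer than the forming O4-C2.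

Now we turn to the calculation, where the level is M06-2X/def2-TZVP//B3LYP-D3(BJ)/def2-SVP in the gas phase and the energies are given in free energy (harmonic, 1 atm), unless something else is named; a barrier is counted from the reactant at its lowest located minimum.

How high is the climb? On the geometries optimised at B3LYP-D3(BJ)/def2-SVP, the saddle point's and those of the minima on both sides, the barrier in free energy (harmonic, 1 atm) above the reactant at its lowest located minimum in the gas phase comes to 14.1 kcal/mol at B3LYP-D3(BJ)/def2-SVP, 14.6 kcal/mol at B3LYP/6-31G(d), 15.1 kcal/mol at B3LYP-D3(BJ)/def2-TZVP, 17.5 kcal/mol at ωB97M-V/def2-TZVP and 19.3 kcal/mol at M06-2X/def2-TZVP. The blind forecast of 27.0 kcal/mol for the barrier in free energy (harmonic, 1 atm) above the reactant at its lowest located minimum at M06-2X/def2-TZVP//B3LYP-D3(BJ)/def2-SVP in the gas phase came out 7.7 kcal/mol too high.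

Next we ask about the two sides of the drawn step, where the calculation has a reaction energy of 2.7 kcal/mol in free energy (harmonic, 1 atm) between the separate, relaxed molecules of the two sides at M06-2X/def2-TZVP//B3LYP-D3(BJ)/def2-SVP in the gas phase. What does a continuum medium do to the barrier? Going from the gas phase to a conductor-like polarizable continuum model of acetonitrile at B3LYP-D3(BJ)/def2-SVP, in electronic energy, moves the barrier, counted from the reactant at its lowest located minimum, by 0.7 kcal/mol, which counts as about the same. Going from the gas phase to the SMD (solvation model based on density) continuum model of acetonitrile at B3LYP-D3(BJ)/def2-SVP, in electronic energy, moves the barrier, counted from the reactant at its lowest located minimum, by 0.1 kcal/mol, which counts as about the same.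

Now to the geometry of the saddle point, and we take the bond that forms. The optimised structure has an O4-C2 distance of 1.75 Å at the transition state, and the path ends with an O4-C2 distance of 1.39 Å at the product end of the path. The blind forecast of 1.92 Å for O4-C2 at the transition state came out 0.17 Å too long.

The bond that breaks starts from an O1-C2 distance of 1.39 Å at the reactant end of the path, and the saddle point has an O1-C2 distance of 1.75 Å at the transition state. The forecast of 1.96 Å for O1-C2 came out 0.21 Å too long.

What is the shape of the passage between the two ends? The path runs in one stage. To say how far each bond has come, we need a measure: the bond orders are of Wiberg's kind, in the IAO basis and the charges are IAO charges, at B3LYP-D3(BJ)/def2-SVP. Along the path O1-C2 and O4-C2 change together. On C2 the calculation has a bond order of 0.47 for O4-C2 at the transition state and a bond order of 0.47 for O1-C2. For the bonds drawn double on the right we have a bond order of 1.30 for C6-C7 and a bond order of 1.42 for C3-O1. For the bonds drawn double on the left we have a bond order of 1.37 for O4-C6 and a bond order of 1.42 for C7-C3.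

Where does that place the saddle point on the path? O4-C2 stands at 48% of its change in bond order, and O1-C2 stands at 52% of its change in bond order. On average the two forming and breaking bonds stand at 50% of their change in bond order, with a synchronicity of 0.96 at the transition state. The blind forecast that the transition state would be central holds: the saddle point is central.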